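`C1CO[B:3]([CH2:8][CH:7]=[CH2:1])O1.FC[CH:9]=[O:6]`

The ring in which the bonds change holds six atoms at the transition state, B3, C8, C7, C1, C9 and O6, arranged as a boat, in the step `C1CO[B:3]([CH2:8][CH:7]=[CH2:1])O1.FC[CH:9]=[O:6]>>FC[C@H:9]([CH2:1][CH:7]=[CH2:8])[O:6][B:3]1OCCO1`.

The step drawn here, read from left to right, is an allylboration of an aldehyde.

What are the two molecules on the left? The boron compound `C1CO[B:3]([CH2:8][CH:7]=[CH2:1])O1` is a five-membered ring of boron, two oxygens and two carbons, with an allyl group on B3. In that group C8 is the methylene bonded to boron, C7 is the central carbon with one hydrogen, and C1 is the methylene end of the double bond. The aldehyde `FC[CH:9]=[O:6]` has its carbonyl between C9 and O6, and C9 carries a hydrogen and a fluoromethyl group.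

What stands on the right? There is one molecule, `FC[C@H:9]([CH2:1][CH:7]=[CH2:8])[O:6][B:3]1OCCO1`, a borate ester. Its boron B3 is bonded to three oxygens, O6 among them. C9 is a stereocentre, drawn with one configuration. The allyl chain is attached to C9 through C1, and C8 is now the methylene end of the double bond.

Which sigma bonds are new, and which is gone? C1-C9 and B3-O6 are the two new bonds, and C8-B3 is lost.

What becomes of the double bonds? C7-C8 rises to a double bond. C1-C7 drops to a single bond, and O6-C9 drops to a single bond.

Everything here is at B3LYP-D3(BJ)/def2-SVP in the gas phase, the geometries and harmonic frequencies too; both reaction energies are taken between the separate, relaxed molecules of the two sides, the reactant side's energy being taken off the product side's; the class is one in which two molecules become one.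

This step's reaction energy: -47.8 kcal/mol in electronic energy, -43.1 kcal/mol with zero-point energy; the correction is +4.7 kcal/mol.

Joining two molecules into one turns part of their free motion into vibrations; each vibration holds zero-point energy even at absolute zero, and the product side carries more of that energy.

Class aside, over 22,029 computed steps in which two molecules become one, none larger than 28 non-hydrogen atoms, the median of the corrections is +4.5 kcal/mol and four in five fall between +3.4 kcal/mol and +5.6 kcal/mol; for a step whose class is not counted, that gives: electronic reaction energy plus 4.5 kcal/mol, margin 1.1 kcal/mol. That margin comes from the classes counted, most of them cycloadditions, and holds less often outside them.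

In this class by itself 98 steps are counted: a median correction of +4.0 kcal/mol, with four in five from +3.3 kcal/mol to +4.6 kcal/mol; this step's own correction lies over that range.

With the class known, add 4.0 kcal/mol to a further step's electronic reaction energy to get the one with zero-point energy, with a margin of 0.7 kcal/mol (how far that range reaches from its median); the margins told here describe the correction's spread, not the reaction energy's accuracy.

Here the rule by the count of molecules yields -43.3 kcal/mol and the calculation -43.1 kcal/mol: a gap of 0.2 kcal/mol, inside that rule's margin of 1.1 kcal/mol.

Worked with the class's median, -47.8 kcal/mol plus 4.0 kcal/mol comes to -43.8 kcal/mol, 0.7 kcal/mol from the computed -43.1 kcal/mol, inside the class's margin of 0.7 kcal/mol; of the two the rule by the count of molecules lands nearer; since the class's margin is the longer side of the class's range, a step beyond the end nearer the median can still lie inside that margin.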